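`COC(=O)[C:6]1=[C:5](N(C)C(C)=O)[N:8](C)[C:7](=[O:2])[C:9]1=[O:1]`

Start with what sits around the reacting atoms: the ring nitrogen N8 carries a methyl group, C6 carries a methyl ester, and C5 carries an outer nitrogen bearing one methyl and one acetyl group. The whole step as drawn: `COC(=O)[C:6]1=[C:5](N(C)C(C)=O)[N:8](C)[C:7](=[O:2])[C:9]1=[O:1]>>COC(=O)[C:6](/[C:5](N(C)C(C)=O)=[N:8]/C)=[C:9]=[O:1].[C-:7]#[O+:2]`. As drawn, from left to right, this step is a loss of carbon monoxide from a pyrrole-2,3-dione to an imidoylketene.

The reactant is a five-membered ring of N8, C7, C9, C6 and C5. C7 and C9 are neighbouring carbonyl carbons: C7 has O2 and is bonded to N8, C9 has O1 and is bonded to C6, and C5 and C6 share the ring's carbon-carbon double bond. Two bonds break, N8-C7 and C7-C9, and these are the two bonds that hold C7 in the ring. C7 and O2 end up as carbon monoxide, `[C-:7]#[O+:2]`, drawn with a triple bond, a formal minus charge on C7 and a formal plus charge on O2; in the reactant, C7-O2 is a double bond. What remains is the open chain `C/[N:8]=[C:5](/[C:6](=[C:9]=[O:1])C(=O)OC)N(C)C(C)=O`, with no ring left. N8-C5 rises to a double bond, and N8 is now the imine nitrogen of the imidoyl part. C9-C6 rises to a double bond. C9 is the central carbon of the ketene, with O1 at its end. C6-C5 drops to a single bond.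

One level serves throughout, B3LYP-D3(BJ)/def2-SVP, and the energies are electronic; barriers are heights above the reactant at its lowest located minimum; the geometries are those optimised in the gas phase, and a solvent model enters by single-point energies on them. This step's barrier is 44.1 kcal/mol in the gas phase and 49.7 kcal/mol in a conductor-like polarizable continuum model of acetonitrile: the change of medium shifts the barrier by +5.6 kcal/mol. In the class as counted, 245 steps, the same change of medium shifts the barrier by +5.1 kcal/mol in the median, and by +4.0 kcal/mol to +6.0 kcal/mol in eight of ten; this step, itself counted, lies within that span. Where a further step of this class comes in, its barrier in the gas phase plus 5.1 kcal/mol stands for the one in the conductor-like model of acetonitrile, plus or minus 1.1 kcal/mol, the farthest that the span runs from its median; the margin is as wide as the shift scatters in the class and says nothing of a model's accuracy. This step's barrier by the rule is 44.1 kcal/mol plus 5.1 kcal/mol, which is 49.2 kcal/mol, and the calculation in the conductor-like model of acetonitrile has 49.7 kcal/mol, so that 0.5 kcal/mol lies between the two, inside the margin; with nothing added the gap would be 5.6 kcal/mol.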